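Notes to self on an ethyl shift in an allenyl amine. The forecaster could see the two drawn structures, the list of changing bonds, the level and the medium. It could see no energy, no geometry and no bond order of the saddle point.

The structures, read as drawn. The reactant is `C=[C:1]=[CH:2][N:4](C)[CH2:9]C`, the product `C=[C:1](/[CH:2]=[N:4]/C)[CH2:9]C`. In the reactant N4 carries a methyl group, the ethyl group through C9, and C2. C2 is doubly bonded to C1, and C1 is doubly bonded to a terminal methylene carbon. In the product the ethyl group sits on C1. C9-N4 breaks. C9-C1 forms. C1-C2 drops to a single bond and C2-N4 rises to a double bond. The reacting atoms N4, C2, C1 and C9 make a ring of four at the transition state.

Now the forecast. The forecaster reasoned, mistakenly, that an alkyl shift of this kind has no allowed cyclic array to lean on (a suprafacial shift with inversion at the migrating carbon is symmetry-allowed, though strained). It reasoned that C9 would therefore hang between its two partners with much of its bonding gone, so the barrier should be large. The forecaster thought that polar help from the nitrogen lone pair could soften this. It reasoned that a primary carbon should carry positive or radical character poorly, so the relief should be limited. On the geometry, the forecaster argued that a strongly downhill reaction should put the saddle point ahead of much new bonding. It reasoned that the small ring would nevertheless keep both partial bonds stretched to similar lengths, with the forming one expected to be somewhat the longer. The forecaster concluded that the transition state would be central.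

Next, what the calculation gives, geometry before energy. The saddle point shows 2.16 Å for C9-N4 and 2.41 Å for C9-C1 at the transition state. A word on terms: by bond order is meant the Wiberg bond order in the IAO basis, by charge the IAO charge, at B3LYP-D3(BJ)/def2-SVP on the data set's geometries. The calculation gives a C9-N4 bond order of 0.41 at the transition state and a C9-C1 bond order of 0.39. The two bonds inside the chain show a C1-C2 bond order of 1.35 and a C2-N4 bond order of 1.60. On how far each has come: C9-N4 has made 59% of its change in bond order, and C9-C1 has made 38% of its change in bond order. On the two bonds to C9: C9-N4 is further along than C9-C1 at the transition state. For the pair as a whole, on average the two forming and breaking bonds stand at 49% of their change in bond order at the transition state. For the charges the calculation gives C9 with a charge of -0.15 e, C1 with a charge of -0.16 e and N4 with a charge of -0.22 e.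

The energies need their convention: the level is B3LYP-D3/TZVP in the gas phase and the energies are given in electronic energy, unless something else is named; a barrier is counted from the reactant as the data set optimised it on its own. Bond orders and charges are ours, at B3LYP-D3(BJ)/def2-SVP on the geometries of the RGD1 data set; the energies are that set's own, at B3LYP-D3/TZVP; the set assigned the saddle point to this reaction with a trained classifier, and it reports no path followed from it at a DFT level. The data set lists this step in the opposite direction: the side told here as the reactant is the one that it lists as the product, and the barrier told here is counted from the data set's own energies of the saddle point and of that side.

For the height of the saddle point the calculation gives a barrier of 73.1 kcal/mol in electronic energy at B3LYP-D3/TZVP in the gas phase (above the reactant as the data set optimised it on its own). Between the two sides it gives a reaction energy in electronic energy at B3LYP-D3/TZVP in the gas phase (between the molecules of the two sides, each as the data set optimised it on its own) that comes to -25.4 kcal/mol. For the way back it gives a 98.6 kcal/mol reverse barrier in electronic energy at B3LYP-D3/TZVP in the gas phase (above the product as the data set optimised it on its own).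

Verdicts, item by item. On the barrier: the blind forecast of 46.0 kcal/mol for the barrier in electronic energy at B3LYP-D3/TZVP in the gas phase (above the reactant as the data set optimised it on its own) was 27.1 kcal/mol too low. On the breaking bond: the blind forecast of 2.05 Å for C9-N4 at the transition state was 0.11 Å too short, which counts as a hit. On the forming bond: the forecast of 2.15 Å for C9-C1 was 0.26 Å too short. On the position of the saddle point: the blind forecast that the transition state would be central holds: the transition state is central.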